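`c1ccc([C:8]([CH:2]=[C:7]=[O:3])=[O:1])cc1.C=C[CH:4]=[O:9]>>C=C[C@@H:4]1[O:1][C:8](c2ccccc2)=[CH:2][C:7](=[O:3])[O:9]1`

`CC(C)O[C:8](=[O:1])[CH:2]=[C:7]=[O:3].C=C[CH:4]=[O:9]>>C=C[C@@H:4]1[O:1][C:8](OC(C)C)=[CH:2][C:7](=[O:3])[O:9]1`

The two reactions shown share their class: either one, taken from left to right as drawn, is a [4+2] cycloaddition of an alpha-oxoketene with a carbonyl compound to a 1,3-dioxin-4-one.

Both the phenyl member and the isopropoxy member have the same aldehyde on the left-hand side, `C=C[CH:4]=[O:9]`, whose carbonyl group joins C4 to O9. Its partner there is an alpha-oxoketene: C8 carries the carbonyl oxygen O1 and is bonded to C2, C2 is doubly bonded to C7, and C7 is doubly bonded to O3. In the phenyl member this molecule is `[O:3]=[C:7]=[CH:2][C:8](=[O:1])c1ccccc1`, in the isopropoxy member `CC(C)O[C:8](=[O:1])[CH:2]=[C:7]=[O:3]`. The right-hand side holds one molecule, `C=C[C@H:4]1[O:9][C:7](=[O:3])[CH:2]=[C:8](c2ccccc2)[O:1]1` in the phenyl member and `C=C[C@H:4]1[O:9][C:7](=[O:3])[CH:2]=[C:8](OC(C)C)[O:1]1` in the isopropoxy member, built on a six-membered ring that runs through C4, O1, C8, C2, C7 and O9. The changes between the two sides are the same in both members. The bond O1-C4 forms and the bond C7-O9 forms, and these two new bonds close the ring. C8-C2 rises to a double bond. O1-C8, C2-C7 and C4-O9 each drops to a single bond. No pair of atoms bonded on the left-hand side is parted on the right-hand side. The one group that is changed stands on C8: a phenyl ring, attached through a ring carbon, in the phenyl member, and an isopropoxy group, attached through its oxygen, in the isopropoxy member. On both sides of each reaction this group sits directly on C8, an atom whose own bonds change.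

Lower means further towards the negative; at 1.0 kcal/mol or less apart, two reaction energies are too close to call; reactants and products keep their gas-phase structures, and the solvent model is applied to these in a single-point calculation; either member's reaction energy is a difference between the separate, relaxed molecules of the two sides: right-hand side less left-hand side; what is compared throughout is the electronic reaction energy at B3LYP-D3(BJ)/def2-SVP. For the reaction energy in the gas phase the calculation returns -28.7 kcal/mol for the phenyl member and -14.9 kcal/mol for the isopropoxy member; the difference comes to 13.8 kcal/mol, and the lower value belongs to the phenyl member. The phenyl member has a reaction energy of -27.5 kcal/mol in a conductor-like polarizable continuum model of toluene, the isopropoxy member one of -15.0 kcal/mol; the difference comes to 12.5 kcal/mol, and the lower value belongs to the phenyl member. Subtracting the phenyl member's reaction energy from the isopropoxy member's gives the energy of a formal exchange: the isopropoxy member's reaction forwards, the phenyl member's backwards. Between the gas phase and the conductor-like model of toluene the shifts in reaction energy are +1.2 kcal/mol for the phenyl member, -0.1 kcal/mol for the isopropoxy member; the difference was +13.8 kcal/mol and becomes +12.5 kcal/mol: a change of 1.3 kcal/mol. For this class the count runs over 824 pairs, which draw on 468 reactions: by size, reaction energies shift by 0.9 kcal/mol in the median and differences change by 0.3 kcal/mol; eight in ten differences change by no more than 0.6 kcal/mol; a lower member is named in the gas phase in 551 pairs; in the conductor-like model of toluene that member stays lower in 524, gives way in none, and the call is too close in 27; this pair was itself counted. If the pair is a new one of this class, take the difference in the conductor-like model of toluene to be its value in the gas phase: within 0.6 kcal/mol of that value eight times out of ten; the lower member stays the lower in 524 of 551 pairs that can be ranked; the 0.3 kcal/mol of a difference compares with 0.9 kcal/mol for a reaction energy on its own: at least double; the counts compare one setting with the other and give no verdict on the continuum model. This pair's own difference changes by 1.3 kcal/mol between the two settings, outside the rule's 0.6 kcal/mol; and the phenyl member keeps the lower reaction energy from the gas phase to the conductor-like model of toluene.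

How often such an estimate holds was counted on some computed cases of the class; for further cases it may hold less often.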